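`[CH2:7]=[N+:1]=[N-:4].CN(c1ccccc1)[C:6]#[N:5]>>CN(c1ccccc1)[C:6]1=[N:5][N:4]=[N:1][CH2:7]1`

`[CH2:7]=[N+:1]=[N-:4].CCN(C)[C:6]#[N:5]>>CCN(C)[C:6]1=[N:5][N:4]=[N:1][CH2:7]1`

The two reactions drawn here belong to one class: read from left to right, each is a 1,3-dipolar cycloaddition of a diazo compound to a cyano group.

Swap one group and you go from one reaction to the other: the nitrogen attached to the cyano carbon C6 carries a phenyl group in the phenyl member and an ethyl group in the ethyl member, with a methyl group on it in both. The diazo partner is diazomethane in each case, its methylene carbon C7 double bonded to the central nitrogen N1, which is double bonded to the end nitrogen N4; N1 carries the positive charge and N4 the negative one. The other molecule is a cyanamide: a cyano group, C6 triple bonded to N5, sitting on that substituted nitrogen. In both members two new bonds form, C7-C6 and N4-N5. No bond breaks outright: C7-N1 drops to a single bond and C6-N5 drops to a double bond. The changed group sits off the reacting atoms, on the unlabelled nitrogen, and that nitrogen is next to C6, an atom that takes on a new bond. Each product holds a five-membered ring of three nitrogens and two carbons. C6 keeps the amino nitrogen with its two groups and is double bonded to N5, N5 is single bonded to N4, N4 is double bonded to N1, and C7 is a ring methylene between N1 and C6.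

The two barriers have the same kind of zero: the separated molecules; electronic energy and the level B3LYP-D3(BJ)/def2-SVP apply to every barrier here; a gap is called only where it is larger than 1.0 kcal/mol; one set of geometries, from the gas phase, serves both media.

In the gas phase, the phenyl member has a barrier of 19.2 kcal/mol and the ethyl member one of 18.1 kcal/mol; the gap is 1.1 kcal/mol, and the lower barrier is the ethyl member's.

In a conductor-like polarizable continuum model of toluene the barrier is 19.4 kcal/mol for the phenyl member and 18.2 kcal/mol for the ethyl member; the gap is 1.2 kcal/mol, and the lower barrier is the ethyl member's.

Going from the gas phase to the conductor-like model of toluene, the barrier of the phenyl member moves by +0.2 kcal/mol, that of the ethyl member by +0.1 kcal/mol: the gap (the ethyl member's barrier less the phenyl member's) goes from -1.1 kcal/mol to -1.2 kcal/mol and so moves by 0.1 kcal/mol.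

With 32 pairs of 31 reactions of this class counted, a single barrier moves by a median of 0.5 kcal/mol, the gap of a pair by a median of 0.5 kcal/mol, signs left aside; eight of ten gaps stay within 1.3 kcal/mol; 23 of the pairs have a gap that is called in the gas phase: in the conductor-like model of toluene the order is kept in 21 of these, turned round in none and too close to call in 2; the count takes in this pair too.

If a further pair of this class is in question, the gap in the conductor-like model of toluene is estimated as the gap in the gas phase, plus or minus 1.3 kcal/mol in eight cases of ten; a barrier's own median move, 0.5 kcal/mol, does not exceed a gap's 0.5 kcal/mol; how true the continuum model is lies outside these numbers.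

With 0.1 kcal/mol, the move of this pair's gap lies within the allowance of 1.3 kcal/mol; the ethyl member has the lower barrier in the gas phase and in the conductor-like model of toluene alike: the order holds.

How often such an estimate holds was counted on some computed cases of the class; for further cases it may hold less often.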